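Student: How does the aryl group get from oxygen to sulfur in a single move, and what does that move cost?

Tutor: Let us begin with the drawing and read it slowly: `CC[C:2](=[S:5])[O:8][c:4]1ccccc1>>CC[C:2]([S:5][c:4]1ccccc1)=[O:8]`.

As drawn, from left to right, this step is a 1,3 shift of an aryl group from oxygen to sulfur in O-aryl thiono compounds.

On the left, the ring carbon C4 is bonded to O8, O8 is bonded to C2, and C2 carries the ethyl group and a double bond to S5. On the right, the ring carbon C4 is bonded to S5, and C2 carries the ethyl group and a double bond to O8. Sulfur and oxygen stay on C2 throughout. What moves is the aryl group, attached through C4, and S5 is joined to O8 only through C2.

Now list the changes. C4-S5 forms and C4-O8 breaks. O8-C2 rises to a double bond, and C2-S5 drops to a single bond. This leaves several open questions. How long are the two bonds to C4 at the saddle point? Has one of them come further than the other? What happens around C2? Where does the saddle point lie between the two ends, and how high is it?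

Take the geometry to begin with. The optimised saddle structure has 2.30 Å for C4-S5 and 1.88 Å for C4-O8 at the transition state. The two ends of the path frame these values with a C4-O8 distance of 1.39 Å at the reactant end of the path and a C4-S5 distance of 1.78 Å at the product end of the path.

To say how far each bond has come, we need a measure, and the bond orders are of Wiberg's kind, in the IAO basis and the charges are IAO charges, at B3LYP-D3(BJ)/def2-SVP. The bonds to C4 stand at a bond order of 0.53 for C4-S5 at the transition state and a bond order of 0.43 for C4-O8. Measured against the ends of the path, C4-S5 has covered 52% of the way to its product bond order, and C4-O8 has covered 55% of the way to its product bond order. C4-O8 and C4-S5 are about equally far along at the transition state.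

Around C2, where the double bond has to pass from sulfur to oxygen, the same structure has a bond order of 1.49 for O8-C2 at the transition state and a bond order of 1.37 for C2-S5.

And the electrons on the two heteroatoms? The calculation has S5 with a charge of -0.15 e at the reactant end of the path and S5 with a charge of -0.05 e at the transition state. On the other side of C2 stands O8 with a charge of -0.28 e at the reactant end of the path, beside O8 with a charge of -0.35 e at the transition state.

Where does this structure lie on the path? The two forming and breaking bonds have made 54% of their change in bond order on average, and the saddle point is central. The path has a single stage.

That brings us to your second question, the cost. The level is M06-2X/def2-TZVP//B3LYP-D3(BJ)/def2-SVP in the gas phase, the energies are given in electronic energy and a barrier is counted from the minimum at the reactant end of the path, unless something else is named. The climb to the saddle point comes out as a barrier of 46.8 kcal/mol in electronic energy above the minimum at the reactant end of the path at M06-2X/def2-TZVP//B3LYP-D3(BJ)/def2-SVP in the gas phase.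

Where does the step end? It ends with a reaction energy of -9.6 kcal/mol in electronic energy between the minima at the two ends of the path at M06-2X/def2-TZVP//B3LYP-D3(BJ)/def2-SVP in the gas phase.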